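Two bonds to track in `CN(C)[C:9](=[S:1])[O:8][CH2:7]/[CH:6]=[CH:2]/c1ccc(Br)cc1>>CN(C)[C:9]([S:1][C@H:2](c1ccc(Br)cc1)[CH:6]=[CH2:7])=[O:8]`: S1-C2 has to form and O8-C7 has to break. The step drawn here, read from left to right, is a [3,3] rearrangement of an O-allylic thiono compound to the S-allylic thiolo compound, drawn as one step.

Reading the left side, for later: C9 carries a doubly bonded S1, a singly bonded O8 and the dimethylamino group. O8 is joined to the methylene carbon C7, C7 is joined to C6, and C6 is double-bonded to C2, which carries the para-bromophenyl ring. On the right side, S1 is bonded to both C9 and C2, O8 is a carbonyl oxygen on C9, and C6 and C7 form a terminal vinyl group on C2. C2 now carries four different groups: hydrogen, the aryl ring, S1 and C6. The drawing asks for further changes: C9-O8 rises to a double bond and S1-C9 drops to a single bond, while C7-C6 rises to a double bond and C6-C2 drops to a single bond. The para-bromophenyl ring stays on C2 and the dimethylamino group stays on C9.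

At the transition state, S1, C2, C6, C7, O8 and C9 form a ring of six atoms, and the calculation has this ring as a chair. The path has a single stage.

Now the path itself. What follows is electronic energy at B3LYP-D3(BJ)/def2-SVP in the gas phase, with each barrier counted from the minimum at the reactant end of the path, wherever nothing else is named. Bond orders are Wiberg bond orders in the IAO basis and charges are IAO charges.

In the calculation, for S1-C2 and O8-C7, 1% into the stretch of the path in which the bonds change, the electronic energy at B3LYP-D3(BJ)/def2-SVP in the gas phase stands at 17.4 kcal/mol above the minimum at the reactant end of the path; S1-C2 is 2.81 Å long (bond order 0.05), O8-C7 is 1.51 Å long (0.84).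

How high is the climb? In the calculation the step has a barrier that comes to 26.5 kcal/mol in electronic energy above the minimum at the reactant end of the path at B3LYP-D3(BJ)/def2-SVP in the gas phase. Beside it stands a barrier that comes to 32.5 kcal/mol in electronic energy above the minimum at the reactant end of the path at ωB97M-V/def2-TZVP//B3LYP-D3(BJ)/def2-SVP in the gas phase.

Where does the transition state lie? The transition state is reached at 30% of the stretch of the path in which the bonds change.

How far have the two drawn bonds come at that point? Early or late is judged here by the bond orders: on average the two forming and breaking bonds have come 42% of their way at the transition state (early under 40%, late over 60%), which makes it central; the place on the way, in per cent of the stretch, is a second measure.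

Which of S1-C2 and O8-C7 has come further there? At the transition state, S1-C2 is less advanced than O8-C7.

Do these two bonds change together or one after the other? Along the path O8-C7 changes before S1-C2.

At what place on the stretch is each bond at the middle of its change? O8-C7 reaches half of its change at 26% of the stretch of the path in which the bonds change, and S1-C2 reaches half of its change at 50% of that stretch.

Back to S1-C2 and O8-C7 for one more look: 96% into the stretch of the path in which the bonds change, the electronic energy at B3LYP-D3(BJ)/def2-SVP in the gas phase stands at 9.8 kcal/mol above the minimum at the reactant end of the path; S1-C2 is 2.01 Å long (bond order 0.84), O8-C7 is 2.62 Å long (0.02).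

At 96% of that stretch the path is not yet at its end: the energy there lies 15.4 kcal/mol above the minimum at the product end of the path. The step as drawn has a reaction energy that comes to -5.6 kcal/mol in electronic energy between the minima at the two ends of the path at B3LYP-D3(BJ)/def2-SVP in the gas phase.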